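`[N-:5]=[N+:3]=[O:1].CC(C)[C:7]#[C:8]C`

The bonds of this step change within a ring of five reacting atoms at the saddle point, O1, N3, N5, C7 and C8, and the reaction as drawn is `[N-:5]=[N+:3]=[O:1].CC(C)[C:7]#[C:8]C>>CC(C)[c:7]1[n:5][n:3][o:1][c:8]1C`. As drawn, from left to right, this step is a 1,3-dipolar cycloaddition of nitrous oxide to an alkyne. Nitrous oxide, `[N-:5]=[N+:3]=[O:1]`, is an open chain of three atoms: N3 stands in the middle with a formal positive charge, double-bonded to O1 at one end and to N5, which has a formal negative charge, at the other. The alkyne, `CC(C)[C:7]#[C:8]C`, has its triple bond between C7 and C8; C7 bears an isopropyl group and C8 a methyl group. Two new bonds join the ends of the chain to the alkyne carbons: O1-C8 forms at the oxygen end and N5-C7 forms at the terminal nitrogen. The product, `C[c:8]1[o:1][n:3][n:5][c:7]1C(C)C`, has a new ring of one oxygen, two nitrogens and two carbons, drawn with N3 and N5 neutral; C8 now bears O1 along with its methyl group, and C7 bears N5 along with its isopropyl group. In this class two molecules meet at the saddle point; its barriers here are measured from the separated molecules, at B3LYP-D3(BJ)/def2-SVP, on that level's own geometries and harmonic frequencies, each gas ideal at 1 atm, 298.15 K. A Gibbs free energy of activation adds to the electronic barrier the changes in zero-point energy, thermal enthalpy and, times minus the temperature, entropy. The correction of +12.3 kcal/mol carries this step's electronic barrier, 22.7 kcal/mol, to the barrier in free energy, 35.0 kcal/mol. By itself the entropy term is +12.3 kcal/mol: two molecules that moved freely are one unit at the saddle point, and that motion is now vibration. 119 steps counted for the class: a median correction of +11.0 kcal/mol, four in five between +10.5 kcal/mol and +12.3 kcal/mol; this step's correction lies at the upper end of that range. With only the electronic barrier of a further step in hand: add 11.0 kcal/mol, keep 1.3 kcal/mol as margin; at least four of five counted steps lay inside. For this step the sum is 33.7 kcal/mol, the computed barrier 35.0 kcal/mol: a gap of 1.3 kcal/mol, inside the margin.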